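`C[N:7]=[N+:3]=[N-:2].C/[CH:8]=[CH:1]\[N+](=O)[O-]>>C[N:7]1[N:3]=[N:2][C@@H:8](C)[C@H:1]1[N+](=O)[O-]`

`C[N:7]=[N+:3]=[N-:2].CCC(=O)/[CH:1]=[CH:8]\C>>CCC(=O)[C@H:1]1[N:7](C)[N:3]=[N:2][C@H:8]1C`

One class holds both reactions shown: taken from left to right as drawn, either one is a 1,3-dipolar cycloaddition of an azide to an alkene.

The nitro member carries a nitro group on C1, and the propanoyl member carries a propanoyl group on that same carbon; this is the one change between the two drawings. On the left-hand side of each reaction stand two molecules: methyl azide, with its three nitrogens N7, N3 and N2 in a chain, and an alkene with the double bond C1-C8, whose C8 bears a methyl group. On the right-hand side stands one molecule, built on a five-membered ring of N7, N3, N2, C8 and C1. In both reactions, N7-C1 forms and N2-C8 forms. C1-C8 drops to a single bond, and N7-N3 drops to a single bond. The formal charges that the azide has on N3 and N2 are absent from the ring. Atoms bonded on the left-hand side all remain bonded on the right-hand side, so no bond is lost outright. The changed group sits directly on an atom whose bonds change: on the alkene carbon C1 on the left-hand side, and on the ring carbon C1, bonded to N7, on the right-hand side. It is attached through its nitrogen in the nitro member and through its carbonyl carbon in the propanoyl member.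

Neither the level nor the medium changes: each number is a reaction energy at B3LYP-D3(BJ)/def2-SVP in the gas phase; lower means further towards the negative; at 1.0 kcal/mol or less apart, two reaction energies are too close to call; the structures of reactants and products were optimised once, at B3LYP-D3(BJ)/def2-SVP, and their harmonic frequencies come from that level too; a reaction energy is, for both members, the difference between the separate, relaxed molecules of the two sides, left-hand side subtracted from right-hand side; each free energy is that of ideal gases at 1 atm and 298.15 K; both reactions join two molecules into one; the entropy lost with the free motion of two molecules enters only the free energy, with a plus sign.

The nitro member's reaction energy in electronic energy amounts to -31.8 kcal/mol, the propanoyl member's to -25.6 kcal/mol: a difference of 6.2 kcal/mol, and the nitro member lies lower.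

In free energy the reaction energy of the nitro member is -13.4 kcal/mol and that of the propanoyl member -8.0 kcal/mol, so that the nitro member lies 5.4 kcal/mol lower.

On paper, the propanoyl member's reaction forwards and the nitro member's backwards add up to an exchange, whose energy is the propanoyl member's reaction energy less the nitro member's.

On going from electronic energy to free energy the reaction energy of the nitro member shifts by +18.4 kcal/mol, the one of the propanoyl member by +17.6 kcal/mol; that takes the difference from +6.2 kcal/mol to +5.4 kcal/mol: a change of 0.8 kcal/mol.

For this class the count runs over 490 pairs, which draw on 505 reactions: by size, reaction energies shift by 17.6 kcal/mol in the median and differences change by 0.4 kcal/mol; eight in ten differences change by no more than 0.7 kcal/mol; a lower member can be named in electronic energy in 350 pairs: in free energy the same member is lower in 320, the other in 1, and the call is too close in 29; that count includes this pair.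

On a further pair from this class, the difference in electronic energy serves as the estimate in free energy, to within 0.7 kcal/mol eight times out of ten; of the 350 ranked pairs the ranking survives in 320; for a single reaction energy the median shift is 17.6 kcal/mol, two times the difference's 0.4 kcal/mol or more; the counts compare one setting with the other and give no verdict on the harmonic treatment.

For this pair the rule is off by 0.8 kcal/mol, a miss outside the 0.7 kcal/mol that covers eight pairs in ten; and the nitro member keeps the lower reaction energy from electronic energy to free energy.

How often such an estimate holds was counted on some computed cases of the class; for further cases it may hold less often.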